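I start with the groups on the reacting atoms. Here is the step as drawn: `O=c1o[cH:5][cH:2][cH:3][c:9]1Cl.FC(F)[C:1]#[CH:7]>>O=C1O[C@H:5]2[CH:2]=[CH:3][C@:9]1(Cl)[C:1](C(F)F)=[CH:7]2`. C5 sits next to the ring oxygen. C9 carries the chlorine and sits next to the carbonyl carbon. On the alkyne, C1 carries the difluoromethyl group and C7 carries hydrogen. Two bonds form: C9-C1 and C5-C7.

As drawn, from left to right, this step is a Diels-Alder reaction of a 2-pyrone with an alkyne.

How high should the climb be? The forecaster reasoned that the ring would be a sluggish diene because its conjugation had to be disrupted as C5 and C9 pyramidalized. The forecaster judged the chlorine roughly neutral. It reasoned that the difluoromethyl group would make the alkyne modestly electron poor. The forecaster thought an alkyne a harder dienophile than an alkene because its linear geometry had to bend. The forecaster concluded that the barrier would sit above that of a simple open-chain diene.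

What about the energy of the whole step? Trading two pi bonds for two sigma bonds should pay strongly. The forecaster expected the lost ring delocalization and the new bicyclic framework to take back a good part of that gain. It concluded that the step would release energy, though not dramatically.

I write that down and move on to numbers. The level is ωB97M-V/def2-TZVP//B3LYP-D3(BJ)/def2-SVP in the gas phase and the energies are given in electronic energy, unless something else is named; a barrier is counted from the separated molecules. The calculation gives a 20.9 kcal/mol barrier in electronic energy above the separated molecules at ωB97M-V/def2-TZVP//B3LYP-D3(BJ)/def2-SVP in the gas phase. As to the height, the blind forecast of 26.0 kcal/mol for the barrier in electronic energy above the separated molecules at ωB97M-V/def2-TZVP//B3LYP-D3(BJ)/def2-SVP in the gas phase came out 5.1 kcal/mol too high.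

Now I keep the geometries and change the level. On the geometries optimised at B3LYP-D3(BJ)/def2-SVP, the saddle point's and those of the minima on both sides, the barrier in electronic energy above the separated molecules in the gas phase comes to 16.1 kcal/mol at B3LYP-D3(BJ)/def2-SVP, 18.9 kcal/mol at M06-2X/6-311+G(d,p), 18.2 kcal/mol at M06-2X/6-31G(d), 13.6 kcal/mol at PBE0-D3(BJ)/def2-SVP and 20.9 kcal/mol at ωB97M-V/def2-TZVP. I take the shifts one at a time. Going from B3LYP-D3(BJ)/def2-SVP to M06-2X/6-311+G(d,p)//B3LYP-D3(BJ)/def2-SVP, in electronic energy in the gas phase, raises the barrier, counted from the separated molecules, by 2.8 kcal/mol. Next, going from B3LYP-D3(BJ)/def2-SVP to M06-2X/6-31G(d)//B3LYP-D3(BJ)/def2-SVP, in electronic energy in the gas phase, raises the barrier, counted from the separated molecules, by 2.1 kcal/mol. Finally, going from B3LYP-D3(BJ)/def2-SVP to PBE0-D3(BJ)/def2-SVP//B3LYP-D3(BJ)/def2-SVP, in electronic energy in the gas phase, lowers the barrier, counted from the separated molecules, by 2.5 kcal/mol.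

I turn to where the step leads. The path has a -36.3 kcal/mol reaction energy in electronic energy between the minima at the two ends of the path at ωB97M-V/def2-TZVP//B3LYP-D3(BJ)/def2-SVP in the gas phase. The same minima show a -32.3 kcal/mol reaction energy in electronic energy between the minima at the two ends of the path at B3LYP-D3(BJ)/def2-SVP in the gas phase. The calculation also holds a -41.8 kcal/mol reaction energy in electronic energy between the separate, relaxed molecules of the two sides at ωB97M-V/def2-TZVP//B3LYP-D3(BJ)/def2-SVP in the gas phase. The blind forecast of -21.0 kcal/mol for the reaction energy in electronic energy between the separate, relaxed molecules of the two sides at ωB97M-V/def2-TZVP//B3LYP-D3(BJ)/def2-SVP in the gas phase came out 20.8 kcal/mol too high.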